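`C=[C:3](ON)[CH:8]([OH:6])[OH:2]`

The bonds C3-H8, C8-H8 and C8-C3 are the ones to be made and broken in `C=[C:3](ON)[CH:8]([OH:6])[OH:2]>>[H]/[O+:6]=[C-:8]\[OH:2].C=[CH:3]ON`. What changes in this step is this: a carbon-hydrogen bond forms, a carbon-carbon bond breaks, a carbon-hydrogen bond breaks and a carbon-oxygen single bond becomes a double bond; the class of this step holds steps that start from one molecule, taken from two public data sets and computed anew, that share one pattern of such changes with it. Of a structure only the changing bonds, and which of them have an atom in common, decide on membership; 10 non-hydrogen atoms is the largest member's size.

The reactant is one open-chain molecule. C3 is an alkene carbon with three neighbours: a methylene end through the double bond, the oxygen of an aminooxy group, and C8. C8 is a saturated carbon with four neighbours: C3, H8 and the hydroxyl oxygens O6 and O2. H8 is the lone hydrogen on C8, and C3 bears no hydrogen in the reactant. C8-C3 breaks, which parts the molecule in two between the alkene carbon and the diol carbon. C8-H8 breaks as well, and C3-H8 forms, so the hydrogen ends on the carbon that gives up C8. Three of the five named atoms, C3, H8 and C8, form a ring at the saddle point; O6 and O2 lie outside it. In the alkene product, C3 bears the former H8 where C8 stood. In the one-carbon product, C8-O6 rises to a double bond. C8 there bears O6 and O2 and carries a formal negative charge, while O6 keeps its hydrogen and carries a formal positive charge.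

In this class one molecule passes through the saddle point; level, geometries and harmonic frequencies: B3LYP-D3(BJ)/def2-SVP; an ideal gas, 298.15 K, 1 atm; barriers count from the minimum at the reactant end of the path. A Gibbs free energy of activation adds to the electronic barrier the changes in zero-point energy, thermal enthalpy and, times minus the temperature, entropy. This step's barrier: 72.8 kcal/mol in electronic energy, 69.1 kcal/mol in free energy; the correction is -3.7 kcal/mol. 199 steps of the class are counted: their median correction is -4.2 kcal/mol, and four of five run from -6.1 kcal/mol to -3.2 kcal/mol; this step's correction lies inside that range. A margin of 1.9 kcal/mol around the electronic barrier less 4.2 kcal/mol took in at least four in five of these steps: keep it for a further step. Checked on this step itself: 68.6 kcal/mol from the rule, 69.1 kcal/mol from the calculation, a distance of 0.5 kcal/mol, inside the margin.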